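`c1ccc([C:8]#[N+:9][S-:1])cc1.C/[CH:7]=[CH:5]/C`

How does changing the group on C5 from methyl to formyl alter this addition?

Start with the drawings. The methyl member is `c1ccc([C:8]#[N+:9][S-:1])cc1.C/[CH:7]=[CH:5]/C>>C[C@H:7]1[C:8](c2ccccc2)=[N:9][S:1][C@@H:5]1C`, and the formyl member is `c1ccc([C:8]#[N+:9][S-:1])cc1.C/[CH:7]=[CH:5]/C=O>>C[C@H:7]1[C:8](c2ccccc2)=[N:9][S:1][C@@H:5]1C=O`. Both use the same partner, `c1ccc([C:8]#[N+:9][S-:1])cc1`, in which C8 carries a phenyl ring and is joined to N9, and N9 is joined to S1. In the alkene, the two doubly bonded carbons are C7 and C5, and C7 bears a methyl group in both members. Two bonds form: C8-C7 and S1-C5. The one difference between the members is the group on C5, a methyl group in one and a formyl group in the other. That group sits directly on an atom that gains a bond, and C7 stands next to that atom.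

What could you foresee from these structures alone? The forecaster reasoned that the occupied orbital of the sulfur-bearing partner would interact mainly with the empty orbital of the alkene. It reasoned that a conjugated formyl group would bring that empty orbital down and enlarge its coefficient on C7. The forecaster judged that a methyl group on C5 would do neither of these things. The forecaster expected the formyl member to have the lower barrier, and it guessed a figure for the gap.

The setting, unless another is named: electronic energy, ωB97M-V/def2-TZVP//B3LYP-D3(BJ)/def2-SVP, the gas phase, with a barrier measured from the separated molecules. On the direction of the effect, the blind forecast that the formyl member would have the lower barrier holds: the barrier in electronic energy above the separated molecules at ωB97M-V/def2-TZVP//B3LYP-D3(BJ)/def2-SVP in the gas phase for the methyl member, 11.4 kcal/mol, is higher than that for the formyl member, 7.4 kcal/mol. The blind forecast of 4.0 kcal/mol for the gap by which the formyl member would lie below the other, both barriers taken in electronic energy above the separated molecules at ωB97M-V/def2-TZVP//B3LYP-D3(BJ)/def2-SVP in the gas phase, came out exactly right, which counts as a hit. In the calculation, the barrier in electronic energy above the separated molecules at ωB97M-V/def2-TZVP//B3LYP-D3(BJ)/def2-SVP in the gas phase of the formyl member lies 4.0 kcal/mol below that of the methyl member.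

Now let us look inside the transition states. Charges are IAO charges and bond orders are Wiberg bond orders in the IAO basis, at B3LYP-D3(BJ)/def2-SVP. Start at C5, the atom that carries the changed group. There, S1-C5 at the transition state of the formyl member, 2.74 Å, is shorter than that bond at the transition state of the methyl member, 2.78 Å. Then comes the other new bond: C8-C7 at the transition state of the methyl member, 2.24 Å, is longer than that bond at the transition state of the formyl member, 2.15 Å. As for the position along the path, the transition state is early in both members.

The charges on the reacting atoms can be set side by side as well. The charge on C5 at the transition state of the formyl member, -0.19 e, is more negative than that at the transition state of the methyl member, -0.11 e, and the charge on S1 at the transition state of the formyl member, 0.07 e, is more positive than that at the transition state of the methyl member, 0.01 e. Then the atoms of C8-C7: the charge on C7 at the transition state of the methyl member, -0.15 e, is more negative than that at the transition state of the formyl member, -0.11 e, and the charge on C8 at the transition state of the formyl member, 0.13 e, is more positive than that at the transition state of the methyl member, 0.10 e.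

The step ends in the ring products `C[C@H]1SN=C(c2ccccc2)[C@@H]1C` and `C[C@H]1C(c2ccccc2)=NS[C@@H]1C=O`, and for these the reaction energy in electronic energy between the separate, relaxed molecules of the two sides at ωB97M-V/def2-TZVP//B3LYP-D3(BJ)/def2-SVP in the gas phase for the methyl member, -51.7 kcal/mol, is lower than that for the formyl member, -48.1 kcal/mol. Last comes a second pair of barriers: the barrier in electronic energy above the separated molecules at B3LYP-D3(BJ)/def2-SVP in the gas phase for the formyl member, 2.9 kcal/mol, is lower than that for the methyl member, 6.6 kcal/mol.

Does the C8-C7 distance at the transition state go along with the barrier in this pair?

In this pair the lower barrier in electronic energy above the separated molecules at ωB97M-V/def2-TZVP//B3LYP-D3(BJ)/def2-SVP in the gas phase goes with the shorter C8-C7 distance at the transition state.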